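`Br[C:6]#[N+:8][O-:9].O=C(C(F)(F)F)[C:5]1=[CH:3]CCC1`

How high is the barrier of this step, when one saddle point can be quoted as several numbers?

Take the ring of five atoms in which the bonds change, C5, C6, N8, O9 and C3, as it stands in the reaction: `Br[C:6]#[N+:8][O-:9].O=C(C(F)(F)F)[C:5]1=[CH:3]CCC1>>O=C(C(F)(F)F)[C@:5]12CCC[C@H:3]1[O:9][N:8]=[C:6]2Br`. As drawn, from left to right, this step is a 1,3-dipolar cycloaddition of a nitrile oxide to an alkene. In the smaller molecule, C6 carries the bromine and is joined to N8, and N8 is joined to O9. In the other molecule, C5 and C3 are the two ends of the double bond of a five-membered carbon ring, and C5 also carries a carbonyl group with a trifluoromethyl group on it. C6-C5 and O9-C3 are the two bonds that form. C5-C3 drops to a single bond. C6-N8 is drawn triple on the left and double on the right.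

So three questions are open. How high does the saddle point lie above the two molecules? How does that height shift from one kind of energy to the next? Where does the step end?

One convention comes ahead of the numbers: what follows is electronic energy at ωB97M-V/def2-TZVP on geometries from B3LYP-D3(BJ)/def2-SVP in the gas phase, with each barrier counted from the separated molecules, wherever nothing else is named. The calculation assigns the saddle point a barrier of 6.7 kcal/mol above the separated molecules, in electronic energy at ωB97M-V/def2-TZVP//B3LYP-D3(BJ)/def2-SVP in the gas phase. Every number from here on belongs to that same saddle point.

Next comes zero-point energy, with a barrier of 7.4 kcal/mol above the separated molecules, in electronic energy with zero-point energy at ωB97M-V/def2-TZVP//B3LYP-D3(BJ)/def2-SVP in the gas phase.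

The enthalpy of activation is the difference in enthalpy between the transition state and the separated molecules, with zero-point and thermal terms counted in.

For this step the enthalpy entry is a barrier of 6.6 kcal/mol above the separated molecules, in enthalpy at ωB97M-V/def2-TZVP//B3LYP-D3(BJ)/def2-SVP in the gas phase. On the same path, the barrier, counted from the separated molecules, moves by 0.1 kcal/mol when enthalpy takes the place of electronic energy at B3LYP-D3(BJ)/def2-SVP in the gas phase: the two values count as about the same.

Free energy is the next kind, and in its harmonic form the step has a barrier of 20.5 kcal/mol above the separated molecules, in free energy (harmonic, 1 atm) at ωB97M-V/def2-TZVP//B3LYP-D3(BJ)/def2-SVP in the gas phase. Seen as a shift, the barrier, counted from the separated molecules, rises by 13.8 kcal/mol when free energy (harmonic, 1 atm) takes the place of electronic energy at B3LYP-D3(BJ)/def2-SVP in the gas phase.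

Now take the treatment of low modes, which gives a barrier of 20.5 kcal/mol above the separated molecules, in free energy (low modes after Grimme, 1 atm) at ωB97M-V/def2-TZVP//B3LYP-D3(BJ)/def2-SVP in the gas phase.

The standard state is the last setting. The harmonic treatment there gives a barrier of 18.6 kcal/mol above the separated molecules, in free energy (harmonic, 1 M) at ωB97M-V/def2-TZVP//B3LYP-D3(BJ)/def2-SVP in the gas phase. The treatment of low modes gives a barrier of 18.6 kcal/mol above the separated molecules, in free energy (low modes after Grimme, 1 M) at ωB97M-V/def2-TZVP//B3LYP-D3(BJ)/def2-SVP in the gas phase.

That leaves the end of the path, the bicyclic product `O=C(C(F)(F)F)[C@]12CCC[C@H]1ON=C2Br`, in which the new five-membered ring is closed.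

The step shows a -38.6 kcal/mol reaction energy between the minima at the two ends of the path, in electronic energy at B3LYP-D3(BJ)/def2-SVP in the gas phase.

It shows a -47.8 kcal/mol reaction energy between the minima at the two ends of the path, in electronic energy at ωB97M-V/def2-TZVP//B3LYP-D3(BJ)/def2-SVP in the gas phase.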